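`n1c2[nH]c(C3CCN(C4CC[CH:3]CC4)CC=3)cc2c(c(F)c1)-c1cc(F)ccc1OC.COC([CH:1]=[CH2:6])=O`

Look at C3-C6 and C6-C1 in `n1c2[nH]c(C3CCN(C4CC[CH:3]CC4)CC=3)cc2c(c(F)c1)-c1cc(F)ccc1OC.COC([CH:1]=[CH2:6])=O>>C1CN(CC=C1c1cc2c(ncc(c2-c2cc(F)ccc2OC)F)[nH]1)[C@H]1CC[C@@H:3](CC1)[CH2:6][CH:1]C(=O)OC`. C3-C6 forms, and C6-C1 drops to a single bond. The drawing shows no bond breaking.

As drawn, the step is an addition of a carbon radical to an alkene that bears an acceptor group.

What sits on the reacting atoms? The substrate holds a six-membered carbon ring, bonded to the nitrogen of a second six-membered ring. C3 lies in the carbon ring, three bonds away from the carbon that carries this nitrogen, and it bears one hydrogen and the unpaired electron.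

What does the other partner bring? In the methyl acrylate, C6 is the methylene end of the alkene, and C1 carries the ester group and one hydrogen. The product has C6 as a methylene group between C3 and C1, and the unpaired electron is drawn on C1, right beside the ester group.

How far apart are C3 and C6 at the transition state, and how far has the alkene bond stretched there? The optimised structure shows C3-C6 at 2.32 Å at the saddle point, with a C6-C1 length of 1.35 Å in the transition structure. Set beside these numbers for the alkene carbons are C6-C1 measuring 1.32 Å at the start of the path and C6-C1 measuring 1.49 Å in the path's last minimum. The counterpart for the new bond is C3-C6 measuring 1.54 Å at the end of the path.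

What does this structure cost in energy? For the answer, counting starts at the complex of the two partners, in gas-phase electronic energy. The neural network potential OrbMol v2 supplied energies and coordinates. The calculation returns a barrier that comes to 16.7 kcal/mol. Only one starting arrangement and conformer of the partners was followed.

Where does the step finish in energy? The balance is a reaction energy that comes to -16.6 kcal/mol between the minima at either end. The potential approximates ωB97M-V in def2-TZVPD.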